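`CC(=O)[N-:4]/[N+:1](C)=[N:2]/C.C1[CH:5]=[CH:9]1`

Start with the drawings. Both reactions add a chain of three nitrogens, N2, N1 and N4, across the double bond between C5 and C9 of cyclopropene, `[CH:9]1=[CH:5]C1`. N1 and N2 each carry a methyl group in both members. The one change sits on N4, the end of the chain with the formal negative charge: acetyl in `C/[N:2]=[N+:1](\C)[N-:4]C(C)=O`, methyl in `C/[N:2]=[N+:1](\C)[N-:4]C`. N4 gains a bond in the reaction, so the changed group stands directly on a reacting atom. The two bonds that form are N2-C5 and N4-C9, and they close a five-membered ring on the three-membered carbon ring. Both members go by the exo path.

The forecaster reasoned that a methyl group on N4 would leave the negative charge localized and the chain reactive. The forecaster expected an acetyl group to pull that charge into the carbonyl, and this would weaken the main donor-acceptor interaction. It also expected the transition state to pay for twisting N4 out of conjugation with the carbonyl. The forecaster concluded that the methyl member would have the lower barrier and guessed a size for the gap.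

What follows is electronic energy at ωB97M-V/def2-TZVP on geometries from B3LYP-D3(BJ)/def2-SVP in the gas phase wherever nothing else is named, with each barrier counted from the separated molecules. On the ordering of the two barriers, the blind forecast that the methyl member would have the lower barrier does not hold: the barrier in electronic energy above the separated molecules at ωB97M-V/def2-TZVP//B3LYP-D3(BJ)/def2-SVP in the gas phase for the methyl member, 13.1 kcal/mol, is higher than that for the acetyl member, 3.4 kcal/mol. The blind forecast of 3.0 kcal/mol for the gap by which the methyl member would lie below the other, both barriers taken in electronic energy above the separated molecules at ωB97M-V/def2-TZVP//B3LYP-D3(BJ)/def2-SVP in the gas phase, came out 12.7 kcal/mol too large. For the swap on N4, the barrier in electronic energy above the separated molecules at ωB97M-V/def2-TZVP//B3LYP-D3(BJ)/def2-SVP in the gas phase of the acetyl member lies 9.7 kcal/mol below that of the methyl member. Beside that, the barrier in electronic energy above the separated molecules at B3LYP-D3(BJ)/def2-SVP in the gas phase for the methyl member, 8.3 kcal/mol, is higher than that for the acetyl member, -1.9 kcal/mol.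

Now the transition states. By bond order is meant the Wiberg bond order in the IAO basis, by charge the IAO charge, at B3LYP-D3(BJ)/def2-SVP. The group sits on N4. The bond to ask about now is N4-C9, and there the share of its change in bond order that N4-C9 has made at the transition state of the methyl member, 28%, is larger than that at the transition state of the acetyl member, 21%. On N4 itself, the charge on N4 at the transition state of the acetyl member, -0.32 e, is more negative than that at the transition state of the methyl member, -0.25 e. At its carbon partner, the charge on C9 at the transition state of the acetyl member, -0.15 e, is more positive than that at the transition state of the methyl member, -0.19 e. Then the other new bond: the two members are about the same in the share of its change in bond order that N2-C5 has made and the charge on C5, all at the transition state. For the pair of new bonds, N2-C5 and N4-C9 are about equally far along at the transition state of the methyl member. The transition state is early in both members. At the product end, the reaction energy in electronic energy between the separate, relaxed molecules of the two sides at ωB97M-V/def2-TZVP//B3LYP-D3(BJ)/def2-SVP in the gas phase for the acetyl member, -70.9 kcal/mol, is lower than that for the methyl member, -58.9 kcal/mol.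

That leaves the nitrogen at the far end of the chain from the acetyl group. On that atom, the charge on N2 at the transition state of the methyl member, -0.26 e, is more negative than that at the transition state of the acetyl member, -0.18 e. Does the charge on N2 at the transition state go along with the barrier in this pair?

In this pair the lower barrier in electronic energy above the separated molecules at ωB97M-V/def2-TZVP//B3LYP-D3(BJ)/def2-SVP in the gas phase goes with the less negative charge on N2 at the transition state.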